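Study note, for later: `C([N:2](CCC)CCC[CH2:8][Br:1])(C)(C)c1[nH]c2cccc(c2n1)C(N)=O>>C(C)(c1nc2c(cccc2[nH]1)C(=O)N)([N+:2]1([CH2:8]CCC1)CCC)C.[Br-:1]`.

The forecaster reasoned from these structures that N2 would attack C8 from the back while bromide left. As drawn, the step is a displacement of bromide by an amine of the same chain, which closes a ring. The product has a five-membered ring around a positively charged nitrogen, and bromide stands apart as an anion. N2-C8 forms and C8-Br1 breaks.

The forecaster reasoned that a neutral molecule separating charge in the gas phase would pay dearly for it. It reasoned that the ions would stay costly until they were close to being formed. The forecaster expected the carbon-bromine bond to be strongly stretched at the transition state. It expected the new bond to be fairly advanced there too.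

Several things should help. The tether should hold the nucleophile near its target, and a five-membered closure should cost little. The forecaster judged the amine nitrogen electron-rich and thought the alkyl groups and the benzimidazole would stabilise the cation. The forecaster thought the acidic hydrogen on the benzimidazole nitrogen might hold the departing bromide if the chain folded that way.

Other things should hurt. The forecaster reasoned that the tertiary carbon with its two methyl groups would hinder the lone pair. The reactant might also have to pay a small folding cost. The forecaster expected the new bond to be somewhat longer than a normal ammonium bond because of those methyl groups. The forecaster weighed all this and concluded with one figure for the barrier and one length for each changing bond.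

Now for the calculation. The source of energies and structures is a neural network potential named OrbMol v2. Barriers count from the path's first minimum, as gas-phase electronic energy.

How high is the saddle point? The calculation returns a barrier that comes to 29.3 kcal/mol. The blind forecast of 23.0 kcal/mol for the barrier came out 6.3 kcal/mol too low. For the step as a whole there is a reaction energy that comes to 6.9 kcal/mol from the first minimum to the last, with the products still together as an ion pair. The path started from a single starting conformer.

Next, the bonds themselves. Bond orders are Wiberg values, taken from GFN2-xTB. The saddle point carries an N2-C8 bond order of 0.37 in the transition structure and a C8-Br1 bond order of 0.50.

Then the distances. The bond to bromine shows a C8-Br1 distance of 1.95 Å at the reactant end, against C8-Br1 measuring 2.55 Å at the saddle point. The forecast of 2.60 Å for C8-Br1 turned out 0.05 Å too long. The new ring bond shows N2-C8 of length 1.53 Å in the path's last minimum, against N2-C8 measuring 2.00 Å at the saddle point. The guess of 2.05 Å for N2-C8 lay 0.05 Å too long. The potential approximates ωB97M-V/def2-TZVPD. The reaction energy is uphill only because nothing solvates the ions in the gas phase: in a polar solvent such a ring closure runs downhill, to the ammonium salt.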